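Let us read off the groups on the reacting atoms in the step we have drawn, `CO[C:6](=[O:9])[CH-:3][N+:7]#[C:8]c1cccc(C(F)(F)F)c1>>CO[c:6]1[o:9][c:8](-c2cccc(C(F)(F)F)c2)[n:7][cH:3]1`. On the left, C3 carries one hydrogen and the formal negative charge, and it stands between N7 and C6. C6 belongs to the ester group: the methoxy group sits on it, and O9 is its carbonyl oxygen. N7 carries the formal positive charge and is triply bonded to C8, and C8 bears the aryl ring with the trifluoromethyl group.

On the right, O9 is bonded to C8, and O9, C8, N7, C3 and C6 make up a five-membered ring. C8-O9 forms. C6-O9 drops to a single bond, N7-C8 drops to a double bond, and C3-C6 rises to a double bond. The methoxy group stays on C6 and the aryl ring stays on C8.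

The step drawn here, read from left to right, is a ring closure of a C-acyl nitrile ylide to an oxazole.

The saddle point and the minima on both sides are optimised at B3LYP-D3(BJ)/def2-SVP, and every other level we take up is a single point on those geometries. So we have three questions on the board. How high is the barrier to this closure? How much energy separates the two ends of the step? And how far do these two numbers differ from level to level?

The level is B3LYP-D3(BJ)/def2-SVP in the gas phase, the energies are given in electronic energy and a barrier is counted from the reactant at its lowest located minimum, unless something else is named. For the closure, the calculation gives a barrier that comes to 6.3 kcal/mol in electronic energy above the reactant at its lowest located minimum at B3LYP-D3(BJ)/def2-SVP in the gas phase. Between the two ends of the step we have a reaction energy of -24.0 kcal/mol in electronic energy between the reactant and the product, each at its lowest located minimum at B3LYP-D3(BJ)/def2-SVP in the gas phase.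

Now we go through the other levels, one functional after another, and we begin with M06-2X/6-31G(d). Here the closure has a barrier that comes to 7.0 kcal/mol in electronic energy above the reactant at its lowest located minimum at M06-2X/6-31G(d)//B3LYP-D3(BJ)/def2-SVP in the gas phase. The two ends are separated by a reaction energy of -32.7 kcal/mol in electronic energy between the reactant and the product, each at its lowest located minimum at M06-2X/6-31G(d)//B3LYP-D3(BJ)/def2-SVP in the gas phase. With B3LYP-D3(BJ)/def2-SVP as the reference, M06-2X/6-31G(d)//B3LYP-D3(BJ)/def2-SVP moves the barrier, counted from the reactant at its lowest located minimum, by no more than 0.7 kcal/mol, in electronic energy in the gas phase: the two values count as about the same.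

Next we keep that functional and change the basis set, which brings us to M06-2X/def2-TZVP. The closure now has a barrier that comes to 7.5 kcal/mol in electronic energy above the reactant at its lowest located minimum at M06-2X/def2-TZVP//B3LYP-D3(BJ)/def2-SVP in the gas phase. For the two ends we write down a reaction energy of -29.6 kcal/mol in electronic energy between the reactant and the product, each at its lowest located minimum at M06-2X/def2-TZVP//B3LYP-D3(BJ)/def2-SVP in the gas phase. With B3LYP-D3(BJ)/def2-SVP as the reference, M06-2X/def2-TZVP//B3LYP-D3(BJ)/def2-SVP gives a barrier, counted from the reactant at its lowest located minimum, that is 1.2 kcal/mol higher, in electronic energy in the gas phase.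

Then we turn to PBE0-D3(BJ)/def2-SVP. Our entry for the closure is a barrier that comes to 5.9 kcal/mol in electronic energy above the reactant at its lowest located minimum at PBE0-D3(BJ)/def2-SVP//B3LYP-D3(BJ)/def2-SVP in the gas phase. Beside it goes a reaction energy of -29.6 kcal/mol in electronic energy between the reactant and the product, each at its lowest located minimum at PBE0-D3(BJ)/def2-SVP//B3LYP-D3(BJ)/def2-SVP in the gas phase. With B3LYP-D3(BJ)/def2-SVP as the reference, PBE0-D3(BJ)/def2-SVP//B3LYP-D3(BJ)/def2-SVP moves the barrier, counted from the reactant at its lowest located minimum, by no more than 0.4 kcal/mol, in electronic energy in the gas phase: the two values count as about the same.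

Two levels remain on the board, and ωB97X-D/def2-SVP comes next. The closure here has a barrier that comes to 7.2 kcal/mol in electronic energy above the reactant at its lowest located minimum at ωB97X-D/def2-SVP//B3LYP-D3(BJ)/def2-SVP in the gas phase. The two ends stand at a reaction energy of -30.0 kcal/mol in electronic energy between the reactant and the product, each at its lowest located minimum at ωB97X-D/def2-SVP//B3LYP-D3(BJ)/def2-SVP in the gas phase. With B3LYP-D3(BJ)/def2-SVP as the reference, ωB97X-D/def2-SVP//B3LYP-D3(BJ)/def2-SVP moves the barrier, counted from the reactant at its lowest located minimum, by no more than 0.9 kcal/mol, in electronic energy in the gas phase: the two values count as about the same.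

We finish with ωB97M-V/def2-TZVP. In this last column we enter a barrier that comes to 6.2 kcal/mol in electronic energy above the reactant at its lowest located minimum at ωB97M-V/def2-TZVP//B3LYP-D3(BJ)/def2-SVP in the gas phase. Next to that we place a reaction energy of -30.5 kcal/mol in electronic energy between the reactant and the product, each at its lowest located minimum at ωB97M-V/def2-TZVP//B3LYP-D3(BJ)/def2-SVP in the gas phase. With B3LYP-D3(BJ)/def2-SVP as the reference, ωB97M-V/def2-TZVP//B3LYP-D3(BJ)/def2-SVP moves the barrier, counted from the reactant at its lowest located minimum, by no more than 0.1 kcal/mol, in electronic energy in the gas phase: the two values count as about the same.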